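The forecaster had the structures, the list of bonds that change, the level and the medium. It had no number from the calculation. I start where it started, with the drawing. I put the step down as drawn: `CC[C:4](/[CH:5]=[N:3]/c1cccc(F)c1)=[N+:6]=[N-:7]>>CC[c:4]1[cH:5][n:3](-c2cccc(F)c2)[n:7][n:6]1`. As drawn, from left to right, this step is a ring closure of an alpha-diazoimine to a 1,2,3-triazole.

I read the left side atom by atom. C4 carries the ethyl group. C4 is also the carbon of the diazo unit, with N6 next to it and N7 at the end of the chain. Formally N6 is positive and N7 is negative. C5 is bonded to C4 and bears one hydrogen. C5 is double bonded to N3, and N3 carries the meta-fluorophenyl group. On the right side, N3 and N7 are bonded. N3-N7 is the one bond that forms. Nothing is drawn as breaking. I trace the new ring: C4, C5, N3, N7, N6, and back to C4. The new ring in the product has five members. That settles the connectivity.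

Next I ask what someone with only this drawing could say about the path. I follow the forecaster's line of thought. The forecaster pictured the chain folding up until N3 reached N7. It expected rotation about the single bond between C4 and C5 to bring the two atoms within reach. The forecaster assumed that N7 carried negative charge in the reactant and that N3 would give its lone pair to the new bond. It reasoned that this charge transfer ran against the formal charges and would cost some energy. It thought the meta-fluorophenyl group would weaken N3 as a donor and add a little to the barrier. The forecaster argued that forming the triazole ring should make the step strongly downhill. It concluded that the transition state should be early, with the new bond still long.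

I leave the drawing now and go to the calculation, one number at a time. Here the level is ωB97M-V/def2-TZVP//B3LYP-D3(BJ)/def2-SVP in the gas phase, energies are told in electronic energy and a barrier is measured from the minimum at the reactant end of the path, save where something else is named. The saddle point comes with a single imaginary frequency of 166i cm-1. How high is the climb? The calculation puts the step at a barrier of 9.2 kcal/mol at ωB97M-V/def2-TZVP//B3LYP-D3(BJ)/def2-SVP in the gas phase, in electronic energy, above the minimum at the reactant end of the path. The blind forecast of 17.0 kcal/mol for the barrier in electronic energy above the minimum at the reactant end of the path at ωB97M-V/def2-TZVP//B3LYP-D3(BJ)/def2-SVP in the gas phase lies 7.8 kcal/mol over the calculated value. The whole step comes with a reaction energy of -25.0 kcal/mol at ωB97M-V/def2-TZVP//B3LYP-D3(BJ)/def2-SVP in the gas phase, in electronic energy, between the minima at the two ends of the path.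

I set that down and move to the new bond. How far apart are the two nitrogens at the saddle point? The optimised structure has N3-N7 at 2.29 Å at the transition state. The forecast of 2.10 Å for N3-N7 is 0.19 Å shorter than the calculated value. Next comes N3-N7 at 1.35 Å at the product end of the path.

Now I want electrons as well as distances. By bond order is meant the Wiberg bond order in the IAO basis, by charge the IAO charge, at B3LYP-D3(BJ)/def2-SVP. I take the two atoms of the new bond, each at both places on the path. The calculation has N3 with a charge of -0.30 e at the reactant end of the path and N3 with a charge of -0.27 e at the transition state. Beside them stand N7 with a charge of -0.08 e at the reactant end of the path and N7 with a charge of -0.04 e at the transition state. Does the path break into parts? Along the path the bonds change in one stage.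

Then the bonds at the saddle point, one by one. The new bond has a bond order of 0.30 for N3-N7 at the transition state, and N3-N7 has covered 20% of the way to its product bond order. Around the ring I find a bond order of 1.24 for C5-C4, a bond order of 1.62 for N3-C5 and a bond order of 2.23 for N6-N7. Which end of the path does the saddle point stand nearer to? The blind forecast that the transition state would be early holds: the transition state is early.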